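What leaves, and what stays behind: that was the forecaster's first thought on seeing the structures. The step as drawn is this: `C[C:1]1=[C:3](C=O)[C@H:8]2[C:6](=O)[O:7][C@@H:10]1[C:5](C(F)(F)F)=[CH:11]2>>O=[C:6]=[O:7].C[c:1]1[cH:10][c:5](C(F)(F)F)[cH:11][cH:8][c:3]1C=O`. As drawn, from left to right, this step is a retro-Diels-Alder loss of carbon dioxide from the bicyclic adduct of a 2-pyrone and an alkyne. The drawing can be read without any help. The six-membered carbon ring runs through C1, C3, C8, C11, C5 and C10. It carries a methyl group on C1, a formyl group on C3 and a trifluoromethyl group on C5, and it is drawn with double bonds at C3-C1 and C11-C5. A bridge of two atoms spans the ring: C6, which bears a carbonyl oxygen, is joined to C8, and O7 is joined to C10. Two bonds break, C8-C6 and C10-O7. C6 and O7 stay joined and leave as carbon dioxide, and the ring remains as a benzene ring.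

What would somebody with only this drawing make of the climb? The forecaster reasoned that the new ring and the free carbon dioxide would supply a strong driving force. It reasoned too that both sigma bonds would have to stretch before that gain was felt, so a barrier should remain despite the driving force. The forecaster judged C10-O7 to be the weaker and more polar bond. It thought that positive charge at C10 would spread over the emerging diene and that O7 would take up negative charge. The forecaster expected C8-C6 to be the stronger bond and to trail. The carbon-oxygen distance should be the longer of the two at the transition state. The forecaster concluded that the transition state would be central. The forecaster guessed a figure for the barrier and a length for each breaking bond as well.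

Three things have to be known now: how long the bonds get, how high the climb is, and what the transition state looks like. Begin with the bonds and where they stand at the outset. The calculation starts them from C8-C6 measuring 1.55 Å at the reactant end of the path and C10-O7 measuring 1.45 Å. How long do they get? The calculation then has C8-C6 measuring 1.77 Å at the transition state. The forecast of 2.12 Å for C8-C6 came out 0.35 Å too long. The other end of the bridge comes out with C10-O7 measuring 1.92 Å. The forecast of 2.30 Å for C10-O7 came out 0.38 Å too long.

How high is the climb to that structure? Unless something else is named, an energy here is an electronic energy at ωB97M-V/def2-TZVP on geometries from B3LYP-D3(BJ)/def2-SVP in the gas phase, and a barrier is counted from the reactant at its lowest located minimum. For this step the calculation gives a barrier in electronic energy above the reactant at its lowest located minimum at ωB97M-V/def2-TZVP//B3LYP-D3(BJ)/def2-SVP in the gas phase that comes to 22.2 kcal/mol. The blind forecast of 29.0 kcal/mol for the barrier in electronic energy above the reactant at its lowest located minimum at ωB97M-V/def2-TZVP//B3LYP-D3(BJ)/def2-SVP in the gas phase came out 6.8 kcal/mol too high. And what of the energy of the whole step? The two sides come out with a reaction energy in electronic energy between the separate, relaxed molecules of the two sides at ωB97M-V/def2-TZVP//B3LYP-D3(BJ)/def2-SVP in the gas phase that comes to -42.9 kcal/mol.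

That leaves the look of the transition state. How far has each bond travelled between the two ends of the path? The bond orders are of Wiberg's kind, in the IAO basis and the charges are IAO charges, at B3LYP-D3(BJ)/def2-SVP. For the bonds that break, the bond order of C10-O7 at the transition state, 0.45, is smaller than that of C8-C6, 0.62. What about the ring bonds drawn double in the reactant? They stand at a C11-C5 bond order of 1.63 at the transition state and a C3-C1 bond order of 1.57. Around C8 the ring shows a C8-C11 bond order of 1.13 and a C8-C3 bond order of 1.08. Around C10 it shows a C5-C10 bond order of 1.16 and a C10-C1 bond order of 1.14. In the departing fragment the calculation has an O7-C6 bond order of 1.41. Which share of each change has been made? C8-C6 stands at 32% of its change in bond order, and C10-O7 stands at 50% of its change in bond order. C10-O7 is further along than C8-C6 at the transition state. The two breaking bonds have made 41% of their change in bond order on average at the transition state, with a synchronicity of 0.78 at the transition state. Along the path the bonds change in one stage. The blind forecast that the transition state would be central holds: this is a central transition state.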